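Student: How high is the barrier for `C[N:7]1[C:8](=O)[CH:2]1[C:3](=O)O>>C[N:7]([C:3](=O)O)[CH:2]=[C:8]=O`, and what does its transition state look like?

Tutor: Let me begin with what a forecaster thought who had only the drawn structures. The forecaster pictured a three-membered ring that opens while the carboxyl group shifts from carbon to nitrogen in one event. It reasoned that the opening of the small ring and the new cumulated ketene unit would supply the driving force. The forecaster argued that nitrogen would pick up electron density as its ring bond stretches, so that it could attack the carboxyl carbon while the ring carbon lets that carbon go. Against this the forecaster held that breaking two sigma bonds and making one around a bridging carbon should demand heavy distortion, so that the barrier was expected to stay high despite the relief from ring opening. For the geometry, the forecaster expected the two breaking bonds to be stretched to the same degree. The forecaster judged that breaking and making would be balanced, so the transition state should be central.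

Now the structures themselves. The reactant is `C[N:7]1[C:8](=O)[CH:2]1[C:3](=O)O`. In it N7, C8 and C2 make up the three-membered ring, N7 carries a methyl group, C8 carries the ring carbonyl oxygen, and C2 carries the carboxyl carbon C3. The product is `C[N:7]([C:3](=O)O)[CH:2]=[C:8]=O`, a single open-chain molecule. Set side by side, the two drawings tell us what has to change. N7-C3 forms. C2-C3 breaks. N7-C8 breaks, which opens the ring. C2-C8 rises to a double bond, and with the oxygen on C8 that gives the ketene unit. The reacting atoms N7, C3, C2 and C8 form a ring of four atoms at the transition state.

What are the distances at that point? The calculation places N7-C3 at 1.51 Å and C2-C3 at 1.73 Å and N7-C8 at 1.53 Å at the transition state. To judge how much bonding those distances carry we need a definition: by bond order is meant the Wiberg bond order in the IAO basis, by charge the IAO charge, at B3LYP-D3(BJ)/def2-SVP on the data set's geometries. On that scale the calculation gives N7-C3 with a bond order of 0.75 at the transition state, and for the two breaking bonds the bond order of C2-C3 at the transition state, 0.56, is smaller than that of N7-C8, 0.76. The fourth bond appears as C2-C8 with a bond order of 1.18 at the transition state. On how far each bond has come: N7-C3 has made 65% of its change in bond order, C2-C3 has made 44% of its change in bond order, and N7-C8 has made 40% of its change in bond order. For the new bond against the carbon-carbon bond, N7-C3 is further along than C2-C3 at the transition state. For the two breaking bonds, at the transition state, C2-C3 and N7-C8 are about equally far along. As an average, the three forming and breaking bonds have made 50% of their change in bond order on average at the transition state, and the calculation also gives a synchronicity of 0.85 at the transition state.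

You also asked about the height, and for that a convention is needed: barriers are counted from the reactant as the data set optimised it on its own; unless something else is named they are given in electronic energy, in the gas phase, at B3LYP-D3/TZVP. The energies are the RGD1 data set's own, at B3LYP-D3/TZVP; the set assigned the saddle point to this reaction with a trained classifier and reports no path followed from it at a DFT level; bond orders and charges are ours, at B3LYP-D3(BJ)/def2-SVP on the data set's geometries. With that in place, the calculation gives a barrier of 54.3 kcal/mol in electronic energy at B3LYP-D3/TZVP in the gas phase (above the reactant as the data set optimised it on its own). Between the two sides it gives a reaction energy of -14.1 kcal/mol in electronic energy at B3LYP-D3/TZVP in the gas phase (between the molecules of the two sides, each as the data set optimised it on its own). For the way back it gives a reverse barrier of 68.3 kcal/mol in electronic energy at B3LYP-D3/TZVP in the gas phase (above the product as the data set optimised it on its own).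

Now the verdicts, item by item. On the height: the blind forecast of 38.0 kcal/mol for the barrier in electronic energy at B3LYP-D3/TZVP in the gas phase (above the reactant as the data set optimised it on its own) came out 16.3 kcal/mol too low. On the carbon-carbon bond that breaks: the blind forecast of 1.95 Å for C2-C3 at the transition state came out 0.22 Å too long. On the ring bond that breaks: the forecast of 1.95 Å for N7-C8 came out 0.42 Å too long. On where the saddle point lies between the two sides: the blind forecast that the transition state would be central holds: the saddle point is central.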